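On the left of `C[Si](C)(C)C[CH2:1][CH2:5][S@:3](C)=[O:2]>>C[S:3][OH:2].C[Si](C)(C)C[CH:1]=[CH2:5]`, C5 is a methylene carbon bonded to the sulfur S3, and its neighbour C1 is a methylene carbon carrying a trimethylsilylmethyl group. S3 also carries a methyl group and the oxygen O2, and it is a stereocentre as drawn. As drawn, from left to right, this step is a sulfoxide syn elimination. The reactant is one molecule, a sulfoxide whose chain runs from S3 through C5, C1 and one further methylene carbon to silicon, and it gives two molecules. H1, one of the two hydrogens on C1, passes to O2, so H1-C1 breaks and H1-O2 forms. C5-S3 breaks as well, and that parts the carbon chain from the sulfur. C1-C5 rises to a double bond, and S3-O2 drops to a single bond. One product is allyltrimethylsilane, with C5 as the terminal methylene of the alkene and the trimethylsilylmethyl group on C1. The other is methanesulfenic acid, where the methyl group sits on S3, S3 is bonded to O2, and O2 bears the former H1. The structures are the gas-phase ones throughout, and a solvent model is laid on them in single-point calculations; the zero of every barrier is the reactant at its lowest located minimum; the level is B3LYP-D3(BJ)/def2-SVP throughout, and the kind of energy is electronic. This step's barrier stands at 25.0 kcal/mol in the gas phase and at 26.1 kcal/mol in a conductor-like polarizable continuum model of toluene, a shift of +1.1 kcal/mol with the change of medium. With 106 steps of this class counted, the shifts centre on a median of +1.1 kcal/mol, with eight of ten inside +0.4 kcal/mol to +1.6 kcal/mol; this step, itself counted, lies within that span. Turning to a further step of this class, the barrier in the gas phase plus 1.1 kcal/mol serves as the estimate of the one in the conductor-like model of toluene, plus or minus 0.7 kcal/mol (so far does the span reach from its median); the margin speaks of the shift alone and leaves open whether the continuum model is right; with 0.7 kcal/mol of margin on 1.1 kcal/mol, eight cases of ten share the sign of the shift, while its size runs from +0.4 kcal/mol to +1.6 kcal/mol. Put to this step, the rule gives 25.0 kcal/mol plus 1.1 kcal/mol, or 26.1 kcal/mol: to the tenth the barrier computed in the conductor-like model of toluene; with nothing added the gap would be 1.1 kcal/mol. On the same geometries the more reliable ωB97M-V/def2-TZVP gives this step a gas-phase barrier of 35.4 kcal/mol.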